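`Br[C:3]([CH:7]=[CH2:5])=[CH2:4].COC(=O)[C:1](F)=[CH2:2]`

Six atoms make up the ring in which the bonds change, C1, C2, C4, C3, C7 and C5, and they come from the two molecules of this reaction: `Br[C:3]([CH:7]=[CH2:5])=[CH2:4].COC(=O)[C:1](F)=[CH2:2]>>COC(=O)[C@:1]1(F)[CH2:5][CH:7]=[C:3](Br)[CH2:4][CH2:2]1`. One molecule is a diene of four carbons in a chain: C4 and C5 are its two methylene ends, C3 and C7 its inner carbons. Bromine sits on C3, and C7 carries a hydrogen. The other molecule is an alkene with a methylene end, C2, and a carbon without hydrogen, C1, which bears fluorine and a methoxycarbonyl group. The diene's ends join the alkene's two carbons across the ring: C5-C1 forms and C4-C2 forms. In the same step C5-C7 drops to a single bond, C3-C4 drops to a single bond, C1-C2 drops to a single bond, and C7-C3 rises to a double bond. The transition state is endo, with the methoxycarbonyl group as the reference group, and s-cis. The product holds a new ring of six carbons: C1 is a stereocentre with fluorine and the ester group, and bromine stands on the ring's double bond at C3.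

As drawn, this reaction is a Diels-Alder reaction; a card (a summary in numbers, counted over reactions of one class) of that class is counted over 42 such reactions that we have computed ourselves; these reactions all pair a 2-substituted open-chain diene with a 1,1-disubstituted alkene; where a reaction has more than one path, the card counts the one that puts the dienophile's carbonyl, cyano or nitro group endo (under the diene, towards its two inner carbons) and places the carbon that bears it 1,4 to the diene's substituted carbon on the new ring. The level is ωB97M-V/def2-TZVP//B3LYP-D3(BJ)/def2-SVP in the gas phase, the energies are electronic, and a barrier counts from the separated molecules. On the card the middle eight tenths of the barriers run from 12.9 kcal/mol to 18.7 kcal/mol, around a median of 16.1 kcal/mol. How far the median of the others carries as an estimate, the members show: left out in turn and given it, they are missed by 1.8 kcal/mol on the mean; for 60% of them it lies within two kcal/mol. The other members' median gives this reaction 16.1 kcal/mol. The barrier that the calculation finds for this reaction is 18.5 kcal/mol. Held against the range that eight in ten of the card's barriers fill, this barrier lies inside it. 2.4 kcal/mol too low: so the estimate came out, a miss larger than the card's mean error of 1.8 kcal/mol. At the saddle point, C5-C1: between 2.52 Å and 2.87 Å in eight of ten of the card's reactions, 2.70 Å by the card's estimate, 2.48 Å in the calculation; C4-C2: between 1.97 Å and 2.08 Å in eight of ten of the card's reactions, 2.02 Å by the card's estimate, 2.08 Å in the calculation. Of the two forming bonds, estimate and calculation have the same one as the longer: C5-C1.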